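`N[CH:2]=[CH2:4].C#[C:7][NH2:3]`

I start with the ring. At the saddle point the reacting atoms C2, C4, C7 and N3 form a ring of four atoms. I read the partners. One is `N[CH:2]=[CH2:4]`, with an amino group on C2 and a methylene end at C4. The other is `C#[C:7][NH2:3]`, an alkyne whose carbon C7 carries the amino nitrogen N3. The product is `C#[C:7][CH2:4][CH:2](N)[NH2:3]`.

Now the bonds, one by one. C4-C7 forms. C2-N3 forms. N3-C7 breaks. C2-C4 drops to a single bond. So the amino group leaves the alkyne carbon and lands on C2, while the alkyne carbon takes C4. C2 ends up with two amino groups. I commit to that.

Next I fix the geometries. The saddle point and the minima on both sides were optimised at B3LYP-D3(BJ)/def2-SVP. Every other level is a single point on those structures.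

I need a convention before any energy: energies are given in electronic energy at B3LYP-D3(BJ)/def2-SVP in the gas phase, unless something else is named, and a barrier is counted from the separated molecules.

How high is the barrier at the geometry's own level? For this four-atom ring the calculation finds a barrier of 35.6 kcal/mol in electronic energy above the separated molecules at B3LYP-D3(BJ)/def2-SVP in the gas phase.

What does the level without the dispersion term give on the same structures? There I get a barrier of 40.6 kcal/mol in electronic energy above the separated molecules at B3LYP/def2-SVP//B3LYP-D3(BJ)/def2-SVP in the gas phase.

And the remaining level? It yields a barrier of 39.6 kcal/mol in electronic energy above the separated molecules at ωB97M-V/def2-TZVP//B3LYP-D3(BJ)/def2-SVP in the gas phase.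

Now the shifts, in the same order of levels. I write each one down by itself. Set against B3LYP-D3(BJ)/def2-SVP, B3LYP/def2-SVP//B3LYP-D3(BJ)/def2-SVP raises the barrier, counted from the separated molecules, by 5.0 kcal/mol, both in electronic energy in the gas phase. Set against B3LYP-D3(BJ)/def2-SVP, ωB97M-V/def2-TZVP//B3LYP-D3(BJ)/def2-SVP raises the barrier, counted from the separated molecules, by 4.0 kcal/mol, both in electronic energy in the gas phase.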